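Two bonds have to change in `CC[C@H](C[N:5]1[C@H](CN(CC1)C[C@@H](C)CC)C1NCCN=1)C.C([CH2:1][Cl:9])(=O)NC>>CC[C@@H](C)C[N@@+:5]1([CH2:1]C(=O)NC)CCN(C[C@@H](C)CC)C[C@@H]1C1=NCCN1.[Cl-:9]`: N5-C1 forms and C1-Cl9 breaks. The step is an SN2 attack on an alkyl halide by a tertiary amine.

What surrounds the reacting atoms? N5 belongs to a six-membered ring that holds a second nitrogen, and it bears a branched alkyl group. The ring carbon next to N5 carries a five-membered ring with two nitrogens of its own. C1 is a methylene carbon, bonded to Cl9 and to the carbonyl carbon of the methylamide group. In the product, N5 has four carbon substituents and a formal positive charge, and Cl9 is a chloride anion.

How far apart are N5 and C1 in the transition structure, and how far has C1-Cl9 stretched? The chloroacetamide has C1-Cl9 at 1.79 Å at the path's reactant end. The optimised saddle-point structure has lengths of 2.11 Å for N5-C1 and 2.32 Å for C1-Cl9 at the saddle point. Beside these stands an N5-C1 distance of 1.51 Å in the path's last minimum.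

The next question concerns the bonding in that structure, and here Wiberg bond orders and charges come from GFN2-xTB. What bond orders do the two changing bonds have at the saddle point? The computation yields an N5-C1 bond order of 0.34 at the transition state, beside a C1-Cl9 bond order of 0.52.

Which partner gives electrons, and which receives them? In the computed structure, the substrate has given up charge at the saddle point, and the chloroacetamide has taken up charge at the transition state.

That leaves the question of how high the barrier is. Coordinates and energies were obtained with a neural network potential, OrbMol v2. For the energies, gas-phase free energy (298 K, 1 atm, low modes treated after Grimme) is meant, counted from the complex of both partners, save where noted. The step comes out with a barrier of 34.8 kcal/mol. The path was traced from one starting conformer. The potential was trained to match ωB97M-V with def2-TZVPD.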